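`Br[c:1]1[cH:8][cH:4]o[cH:5]1.C[C:7](c1ncco1)=[S:3]`

What does putting a cyano group in place of a bromo group on C1 do to the addition of a thione across a five-membered oxygen ring, and what can be seen of it at the transition state?

Both reactions keep the partner `CC(=S)c1ncco1`, the oxygen ring and the pair of new bonds. For the bromo member the reaction is drawn as `Br[c:1]1[cH:8][cH:4]o[cH:5]1.C[C:7](c1ncco1)=[S:3]>>C[C@@:7]1(c2ncco2)[C@H:4]2O[C@H:5]([C:1](Br)=[CH:8]2)[S:3]1`. C7, the thione carbon, bonds to C4, and S3 bonds to C5; C4 and C5 are the two ring carbons beside the oxygen. C4-C7 forms and C5-S3 forms in the same step. C7-S3, C1-C5 and C4-C8 drop to single bonds, and C8-C1 rises to a double bond. The oxygen, the pair C7 and S3, and the pair C8 and C1 then bridge C4 and C5.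

What changes is the group on C1: bromo in `Br[c:1]1[cH:8][cH:4]o[cH:5]1`, cyano in `N#C[c:1]1[cH:8][cH:4]o[cH:5]1`. C1 is on neither new bond. It is bonded directly to C5, the atom that takes up S3, and stands two ring bonds from C4. Does a group in that position leave its mark on the barrier? Does it touch C5-S3 alone, or C4-C7 as well? Where does each reaction end?

As to energies, the setting, unless another is named: electronic energy, ωB97M-V/def2-TZVP//B3LYP-D3(BJ)/def2-SVP, the gas phase, with a barrier measured from the separated molecules. In the calculation, from the bromo member to the cyano member the barrier in electronic energy above the separated molecules at ωB97M-V/def2-TZVP//B3LYP-D3(BJ)/def2-SVP in the gas phase goes up by 2.4 kcal/mol, from 9.5 kcal/mol to 11.9 kcal/mol.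

Turning to the transition states, by bond order is meant the Wiberg bond order in the IAO basis, by charge the IAO charge, at B3LYP-D3(BJ)/def2-SVP. How far have the forming bonds come, C5-S3 next to the group and C4-C7 on the other side of the ring, and how evenly? The two members are about the same in the mean share of their change in bond order that the two forming bonds have made, the charge on C4, the charge on C5, the charge on C7 and the synchronicity, all at the transition state. Where does the transition state stand on the path? The transition state is central in both members. And S3, the sulfur end of the forming C5-S3? The bromo member has a charge of -0.04 e on S3 at the transition state of the bromo member, and the cyano member has a charge of -0.02 e on S3 at the transition state of the cyano member.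

The path ends at the bridged products, `C[C@]1(c2ncco2)S[C@@H]2O[C@H]1C=C2Br` for the bromo member and `C[C@]1(c2ncco2)S[C@@H]2O[C@H]1C=C2C#N` for the cyano member. Here the reaction energy in electronic energy between the separate, relaxed molecules of the two sides at ωB97M-V/def2-TZVP//B3LYP-D3(BJ)/def2-SVP in the gas phase for the bromo member, -14.2 kcal/mol, is lower than that for the cyano member, -11.7 kcal/mol.

Finally, for the geometry's own method, the barrier in electronic energy above the separated molecules at B3LYP-D3(BJ)/def2-SVP in the gas phase for the bromo member, 7.4 kcal/mol, is lower than that for the cyano member, 9.3 kcal/mol.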